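The groups on the reacting atoms can be read straight off the drawing: `C1CC([C@@H:1]2[CH:7]=[N:4][CH2:8]2)C1>>C1CC(/[CH:1]=[CH:7]/[N:4]=[CH2:8])C1`. The step drawn here, read from left to right, is a four-electron ring opening of a 1-azetine. The one substituent on the azetine is a cyclobutyl group, and it sits on C1, the saturated ring carbon next to the imine carbon C7. C1 also carries one hydrogen and is the stereocentre of the reactant as drawn. C7 carries one hydrogen and is joined to N4 by the double bond of the ring. N4 carries no hydrogen and has C7 on one side and C8 on the other. C8 is a methylene carbon with two hydrogens, and it is bonded to C1. The azetine ring thus runs C1, C7, N4, C8 and back to C1. The reactant holds two four-membered rings, the azetine and the cyclobutane, linked by one single bond at C1. N4 is the sole heteroatom, and the drawing shows no formal charges.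

Reactant and product are isomers: one molecule goes in, one comes out, and no atom is gained or lost. Reading from left to right, C1-C8 breaks, and that opens the azetine. C1-C7 rises to a double bond. N4-C8 rises to a double bond. C7-N4 drops to a single bond. The cyclobutane ring stands unchanged on both sides of the arrow. What is new in the product is an open chain on the cyclobutyl group: a trans double bond between C1 and C7, and a double bond from N4 to C8, which is now a methylene end. The stereocentre at C1 is gone.

In this class one molecule passes through the saddle point; level, geometries and harmonic frequencies: B3LYP-D3(BJ)/def2-SVP, gas phase; both barriers count from the reactant at its lowest located minimum. Vibrations keep half a quantum each even at absolute zero: the zero-point energy; its change on the way to the saddle point goes into the barrier. The barrier goes from 32.4 kcal/mol in electronic energy to 30.6 kcal/mol with zero-point energy: by -1.8 kcal/mol. In the 329 reactions counted for this class the median correction is -1.8 kcal/mol, four in five from -2.1 kcal/mol to -1.5 kcal/mol. What to try on a further reaction of the class: take off 1.8 kcal/mol, allow a margin of 0.3 kcal/mol; at least four cases in five stayed inside that. 32.4 kcal/mol less 1.8 kcal/mol leaves 30.6 kcal/mol; computed: 30.6 kcal/mol; the gap, 0.0 kcal/mol, lies inside the margin.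

How often such an estimate holds was counted on some computed cases of the class; for further cases it may hold less often.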